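What can be read off the drawing before any number is asked for? The reactant `C=[C:4]1[O:3][N:1]=[C:2]1N` is a ring of four atoms, C4, O3, N1 and C2. C4 carries a methylene group outside the ring, joined by a double bond. C2 carries an amino group and is drawn with a double bond to N1. The product `C=[C:4]=[C:2](N)[N:1]=[O:3]` is an open chain. In it the methylene carbon, C4 and C2 stand in a row of two double bonds, and C2 keeps its amino group and bears a nitroso group made of N1 and O3.

Which bonds have to change? C4-O3 breaks, and it is the only bond that does. C2-C4 rises to a double bond. C2-N1 drops to a single bond. O3-N1 rises to a double bond.

What would one expect from these structures alone? The forecaster reasoned that the shift of the ring electrons is coupled to the stretch of the one breaking bond, so it expected a single transition state with no intermediate. The forecaster thought that the small ring has a weak carbon-oxygen bond, and that opening it should pull the barrier down. It reasoned that the amino group would support the charge separation as oxygen leaves carbon. The forecaster judged that the cumulated double bonds would make an uncomfortable product, so the driving force should be limited. The barrier was expected to be one that warming can overcome. The forecaster argued that the bond must lengthen a good way, while the reactant was thought to point its groups toward the product already, so the transition state should lie midway.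

What has to be fixed before an energy means anything? The convention: energies are given in electronic energy at B3LYP-D3(BJ)/def2-SVP in the gas phase, unless something else is named, and a barrier is counted from the minimum at the reactant end of the path. A second one concerns the bonds: by bond order is meant the Wiberg bond order in the IAO basis, by charge the IAO charge.

Where does C4-O3 stand near the start of the stretch? The computed path shows that at 3% of the stretch of the path in which the bonds change the electronic energy at B3LYP-D3(BJ)/def2-SVP in the gas phase is 9.5 kcal/mol above the minimum at the reactant end of the path, with C4-O3 at 1.48 Å (bond order 0.98).

How high is the top? The calculation finds a barrier of 44.5 kcal/mol in electronic energy above the minimum at the reactant end of the path at B3LYP-D3(BJ)/def2-SVP in the gas phase. Beside it stands a barrier of 49.2 kcal/mol in electronic energy above the minimum at the reactant end of the path at ωB97M-V/def2-TZVP//B3LYP-D3(BJ)/def2-SVP in the gas phase. On the height: the blind forecast of 24.0 kcal/mol for the barrier in electronic energy above the minimum at the reactant end of the path at B3LYP-D3(BJ)/def2-SVP in the gas phase lies 20.5 kcal/mol under the calculated value.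

Where on the stretch is that top? In the calculation, the transition state lies at 62% of the stretch of the path in which the bonds change. The blind forecast that the transition state would be central holds: judged by how far the bond changes have come, the transition state is central.

What is left of the carbon-oxygen bond beyond the top? Looking at C4-O3 again, at 75% of the stretch of the path in which the bonds change the electronic energy at B3LYP-D3(BJ)/def2-SVP in the gas phase is 42.2 kcal/mol above the minimum at the reactant end of the path, with C4-O3 at 2.10 Å (bond order 0.33).

Is there any halt along the way? As to the course of the path, the blind forecast that the path would run in one stage holds: the path has a single stage.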